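What happens in `CC[C:5](C)=[N+:7]=[N-:3].CCO[C:1]#[CH:6]>>CCO[C:1]1=[CH:6][C@@:5](C)(CC)[N:7]=[N:3]1`, and how high is its barrier?

Start with the ring of atoms in which the bonds change: at the saddle point the reacting atoms form a ring of five, with C5, N7 and N3 from the diazo compound and C1 and C6 from the alkyne. Now take the two partners in turn. The diazo compound `CC[C:5](C)=[N+:7]=[N-:3]` has a chain of three atoms that runs C5, N7, N3. C5 carries a methyl group and an ethyl group and is double-bonded to N7. N7 bears a formal plus charge, and the end atom N3 bears a formal minus charge. The alkyne `[CH:6]#[C:1]OCC` has a triple bond between C1 and C6. C1 carries the ethoxy group through its oxygen, and C6 carries a hydrogen.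

So each partner offers two ends, C5 and N3 on one side and C6 and C1 on the other, and joining those ends closes a ring. The drawing pairs them this way: the carbon with the methyl and ethyl groups meets the carbon with the hydrogen, and the nitrogen end meets the carbon with the ethoxy group. C5-C6 forms and N3-C1 forms in the same step. C5-N7 drops to a single bond, and C6-C1 drops to a double bond. N7-N3 is drawn as a double bond on both sides of the arrow.

Every atom of both partners stays in the product `CCO[C:1]1=[CH:6][C@@:5](C)(CC)[N:7]=[N:3]1`, which holds a five-membered ring. C5 now has four single bonds, to the methyl group, the ethyl group, C6 and N7, and it is drawn with one definite configuration. C1 keeps its ethoxy group, C6 keeps its hydrogen, and the formal charges on N7 and N3 are gone. The drawn structures leave one thing open, which is how high the step stands, and that takes a calculation.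

Energies are electronic, at B3LYP-D3(BJ)/def2-SVP; the barrier is counted from the complex of the two partners; each number in a solvent rests on single points at the gas-phase geometries and is set against the gas phase; 0.5 kcal/mol or less counts as about the same. The calculation gives this step a barrier of 14.7 kcal/mol in the gas phase. In acetonitrile the conductor-like model raises the barrier by 0.2 kcal/mol and SMD lowers it by 0.1 kcal/mol: both count as about the same as in the gas phase. In toluene the conductor-like model raises the barrier by 0.2 kcal/mol and SMD lowers it by 0.2 kcal/mol: both count as about the same as in the gas phase. Acetonitrile and toluene leave the barrier about where the other does, 0.0 kcal/mol apart, both in the conductor-like model. The charges are IAO charges. The labelled atoms are C5, N7 and N3 of the diazo unit and C1 and C6 of the alkyne as drawn; at them C5-C6 and N3-C1 form, C5-N7 drops to a single bond and C6-C1 drops to a double bond. Signs aside, the labelled atoms bear 0.18 e less charge at the transition state than at the reactant end of the path. In every 100 steps computed alike whose labelled atoms bear over 0.10 e less charge, signs aside, at the transition state, acetonitrile in the conductor-like model lowers the barrier in 31, raises it in 33 and leaves it about the same in 36: this step belongs to the 36 with about the same barrier; in SMD acetonitrile leaves this step's barrier about the same.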